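Question: for the fragmentation `C=[C:7]1[O:5][C:1](=O)[N:3]1N>>O=[C:1]=[O:5].C=[C:7]=[N:3]N`, what did a forecast made from the structures alone say about the barrier, the two breaking bonds and the place of the transition state, and what does the calculation give?

The forecaster could see the drawn structures, the list of bonds that change, the level of theory and the medium. It could see no energy, no distance and no bond order. The structures themselves say this. The reactant `C=[C:7]1[O:5][C:1](=O)[N:3]1N` holds a ring of four atoms, C7, O5, C1 and N3. C7 carries an exocyclic methylene group, C1 carries a carbonyl oxygen, and N3 carries an amino group. Two opposite ring bonds are cut: N3-C1 breaks and C7-O5 breaks. C1 and O5 leave as `O=[C:1]=[O:5]`, where C1-O5 rises to a double bond. C7 and N3 stay joined in `C=[C:7]=[N:3]N`, where N3-C7 rises to a double bond.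

On the barrier, the forecaster reasoned that opening the small ring and releasing a very stable fragment should give a strong driving force. It thought that both ring bonds would still have to stretch considerably before the new double bonds could take over, so it expected a middling height and not a small one.

On the lengths, the forecaster expected the two cuts to run unevenly. It reasoned that stretching C7-O5 would let the exocyclic double bond spread toward N3, and that the amino group could feed electron density into the growing cumulene. The forecaster thought that N3-C1 would keep amide-like character with the carbonyl group and would resist lengthening until the departing fragment was close to linear. C7-O5 should therefore be the longer bond at the saddle point, and N3-C1 was expected to be only somewhat stretched.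

On the position, the forecaster judged that both bonds would be partly cut with the fragments still unfinished, so it guessed a central transition state.

Now the calculation. The ring starts with N3-C1 at 1.39 Å at the reactant end of the path and C7-O5 at 1.39 Å. At the saddle point, where the reacting atoms form a ring of four atoms, the calculation gives N3-C1 at 1.52 Å and C7-O5 at 1.96 Å at the transition state. For what comes next, the charges are IAO charges and the bond orders are of Wiberg's kind, in the IAO basis, at B3LYP-D3(BJ)/def2-SVP. The calculation finds that the bond order of C7-O5 at the transition state, 0.37, is smaller than that of N3-C1, 0.76. In terms of progress, N3-C1 has covered 28% of the way to its product bond order at the transition state, while C7-O5 has covered 62% of the way to its product bond order. The two bonds that gain order stand at a bond order of 1.32 for C1-O5 and a bond order of 1.48 for N3-C7. According to the calculation, along the path N3-C1 lags behind C7-O5, and the path has a single stage. As a mean, on average the two breaking bonds stand at 45% of their change in bond order at the transition state.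

For the energies a convention is needed: unless something else is named, an energy here is an electronic energy at ωB97M-V/def2-TZVP on geometries from B3LYP-D3(BJ)/def2-SVP in the gas phase, and a barrier is counted from the minimum at the reactant end of the path. The calculation gives a barrier of 42.7 kcal/mol in electronic energy above the minimum at the reactant end of the path at ωB97M-V/def2-TZVP//B3LYP-D3(BJ)/def2-SVP in the gas phase. The other end of the path lies at a reaction energy of -7.2 kcal/mol in electronic energy between the minima at the two ends of the path at ωB97M-V/def2-TZVP//B3LYP-D3(BJ)/def2-SVP in the gas phase.

The verdicts come item by item. On the height of the climb: the blind forecast of 30.0 kcal/mol for the barrier in electronic energy above the minimum at the reactant end of the path at ωB97M-V/def2-TZVP//B3LYP-D3(BJ)/def2-SVP in the gas phase came out 12.7 kcal/mol too low. On the ring bond to the carbonyl carbon: the blind forecast of 1.75 Å for N3-C1 at the transition state came out 0.23 Å too long. On the ring bond to oxygen: the forecast of 2.05 Å for C7-O5 came out 0.09 Å too long, which counts as a hit. On the place of the saddle point along the path: the blind forecast that the transition state would be central holds: the saddle point is central.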